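Bonds to make in `[CH2:7]=[CH:3][CH:9]=[CH2:1].Brc1ccc(C[CH:2]=[O:4])cc1>>Brc1ccc(C[C@@H:2]2[CH2:7][CH:3]=[CH:9][CH2:1][O:4]2)cc1`: C7-C2 and C1-O4. Nothing in the drawing comes apart outright. C2-O4 drops to a single bond, C7-C3 and C9-C1 each drop to a single bond, and C3-C9 rises to a double bond. The benzyl group with its bromine stays on C2, and the product has a six-membered ring made of C2, C7, C3, C9, C1 and O4.

As drawn, from left to right, this step is a hetero-Diels-Alder reaction of a diene with a heterodienophile.

Note to self on where the structures come from: the saddle point and the minima on both sides were optimised at B3LYP-D3(BJ)/def2-SVP, and every other level in these notes is a single point on those geometries. At the saddle point the reacting atoms form a ring of six atoms, and the arrangement is endo. Open questions for later me: how high is this saddle point above the separated molecules? What does each other level do to that number? What does the dispersion term do to it?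

Convention for these notes: unless something else is named, barriers are counted from the separated molecules and given in electronic energy, in the gas phase, at B3LYP-D3(BJ)/def2-SVP.

Shifts before barriers, then. Start with the dispersion term: at B3LYP-D3(BJ)/def2-SVP, in electronic energy, the D3(BJ) dispersion term lowers the barrier, counted from the separated molecules, by 10.9 kcal/mol. Next the basis set, with the same functional: with B3LYP-D3(BJ)/def2-SVP as the reference, B3LYP-D3(BJ)/def2-TZVP//B3LYP-D3(BJ)/def2-SVP gives a barrier, counted from the separated molecules, that is 4.2 kcal/mol higher, in electronic energy in the gas phase. Then a second functional on the original basis set: with B3LYP-D3(BJ)/def2-SVP as the reference, ωB97X-D/def2-SVP//B3LYP-D3(BJ)/def2-SVP gives a barrier, counted from the separated molecules, that is 3.3 kcal/mol higher, in electronic energy in the gas phase. Then a third functional, back on the basis set of the earlier single point: with B3LYP-D3(BJ)/def2-SVP as the reference, ωB97M-V/def2-TZVP//B3LYP-D3(BJ)/def2-SVP gives a barrier, counted from the separated molecules, that is 6.4 kcal/mol higher, in electronic energy in the gas phase.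

Now the barriers themselves, in that same order of levels. The geometry's own level has a barrier of 17.4 kcal/mol in electronic energy above the separated molecules at B3LYP-D3(BJ)/def2-SVP in the gas phase. The single point next in the order gives a barrier of 28.3 kcal/mol in electronic energy above the separated molecules at B3LYP/def2-SVP//B3LYP-D3(BJ)/def2-SVP in the gas phase. The basis-set step brings a barrier of 21.6 kcal/mol in electronic energy above the separated molecules at B3LYP-D3(BJ)/def2-TZVP//B3LYP-D3(BJ)/def2-SVP in the gas phase. The second functional shows a barrier of 20.7 kcal/mol in electronic energy above the separated molecules at ωB97X-D/def2-SVP//B3LYP-D3(BJ)/def2-SVP in the gas phase. And the final single point has a barrier of 23.8 kcal/mol in electronic energy above the separated molecules at ωB97M-V/def2-TZVP//B3LYP-D3(BJ)/def2-SVP in the gas phase.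

Now the reaction energies, in that order again. For the geometry's own level, the calculation has a -28.5 kcal/mol reaction energy in electronic energy between the separate, relaxed molecules of the two sides at B3LYP-D3(BJ)/def2-SVP in the gas phase. Next on the list stands a -21.6 kcal/mol reaction energy in electronic energy between the separate, relaxed molecules of the two sides at B3LYP/def2-SVP//B3LYP-D3(BJ)/def2-SVP in the gas phase. The basis-set step brings a -21.4 kcal/mol reaction energy in electronic energy between the separate, relaxed molecules of the two sides at B3LYP-D3(BJ)/def2-TZVP//B3LYP-D3(BJ)/def2-SVP in the gas phase. The second functional shows a -34.1 kcal/mol reaction energy in electronic energy between the separate, relaxed molecules of the two sides at ωB97X-D/def2-SVP//B3LYP-D3(BJ)/def2-SVP in the gas phase. The final single point has a -28.8 kcal/mol reaction energy in electronic energy between the separate, relaxed molecules of the two sides at ωB97M-V/def2-TZVP//B3LYP-D3(BJ)/def2-SVP in the gas phase.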